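Two reactions to keep side by side, the methyl member `C[CH:3]=[N+:9]=[N-:1].CCO[C:4]#[CH:5]>>CCO[C:4]1=[CH:5][N:1]=[N:9][C@@H:3]1C` and the methoxycarbonyl member `COC(=O)[CH:3]=[N+:9]=[N-:1].CCO[C:4]#[CH:5]>>CCO[C:4]1=[CH:5][N:1]=[N:9][C@H:3]1C(=O)OC`.

The two reactions shown share their class: either one, taken from left to right as drawn, is a 1,3-dipolar cycloaddition of a diazo compound to an alkyne.

Shared by both members: the alkyne partner, with an ethoxy group on C4 and a hydrogen on the terminal carbon C5, and the diazo unit, with C3 double-bonded to N9, N9 double-bonded to N1, a formal plus charge on N9 and a formal minus charge on N1. Each left-hand side is two separate molecules, the diazo compound and the alkyne. Each right-hand side is one neutral molecule, built on a five-membered ring of C3, C4, C5, N1 and N9. The right-hand side has two bonds that the left-hand side lacks, C3-C4 and N1-C5. No pair of bonded atoms on the left is unbonded on the right, but C4-C5 is triple on the left and double on the right, and C3-N9 drops to a single bond. The formal charges are gone on the right. The one changed group is the substituent on C3: a methyl group in the methyl member, and a methoxycarbonyl group, attached through its carbonyl carbon, in the methoxycarbonyl member. On both sides it sits directly on C3, an atom whose bonds change: the diazo carbon on the left, the ring carbon between C4 and N9 on the right.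

The structures of reactants and products were optimised once, at B3LYP-D3(BJ)/def2-SVP, and both levels use them; right-hand side less left-hand side, taken between the separate, relaxed molecules of the two sides: that is either member's reaction energy; two reaction energies within 1.0 kcal/mol of each other are too close to call; otherwise the more negative one is named as the lower; neither the kind of energy nor the medium changes: each number is an electronic reaction energy in the gas phase.

Taken at M06-2X/def2-TZVP, the reaction energy is -63.1 kcal/mol in the methyl member's case and -50.7 kcal/mol in the methoxycarbonyl member's: a difference of 12.4 kcal/mol, and the methyl member lies lower.

At ωB97M-V/def2-TZVP, -68.4 kcal/mol is computed as the reaction energy of the methyl member, -56.6 kcal/mol as that of the methoxycarbonyl member, so that the methyl member lies 11.8 kcal/mol lower.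

The methoxycarbonyl member's reaction energy less the methyl member's equals the energy of an exchange on paper, in which the methoxycarbonyl member's reaction runs forwards and the methyl member's backwards.

From M06-2X/def2-TZVP to ωB97M-V/def2-TZVP, -5.3 kcal/mol is the shift of the methyl member's reaction energy and -5.9 kcal/mol that of the methoxycarbonyl member's; the difference was +12.4 kcal/mol and becomes +11.8 kcal/mol: a change of 0.6 kcal/mol.

The count for this class covers 566 pairs built from 491 reactions: by size, reaction energies shift by 5.2 kcal/mol in the median and differences change by 0.4 kcal/mol; eight in ten differences change by no more than 0.7 kcal/mol; 446 pairs can be ranked at M06-2X/def2-TZVP, and at ωB97M-V/def2-TZVP the ranking is unchanged in 436, reversed in none and lost, as too close, in 10; this pair was itself counted for the class.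

Looking ahead to the next pair of this class, the difference at ωB97M-V/def2-TZVP can be put equal to the one at M06-2X/def2-TZVP, a rule that is off by 0.7 kcal/mol or less eight times out of ten; of the 446 ranked pairs the ranking survives in 436; single reaction energies are shifted at least twice as much, 5.2 kcal/mol against 0.4 kcal/mol in the median; the 0.7 kcal/mol reflects how the differences scatter, not how accurate either level is.

The rule, applied to this pair, misses by 0.6 kcal/mol, within the 0.7 kcal/mol allowed; the ranking is the same both times: the methyl member lies lower at M06-2X/def2-TZVP and at ωB97M-V/def2-TZVP.

How often such an estimate holds was counted on some computed cases of the class; for further cases it may hold less often.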